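`C=C(C)[C:7](=O)[C:9](=[O:1])[NH:2]N`

Bonds N2-C7, C9-C7 and N2-C9 are the ones to sort out in `C=C(C)[C:7](=O)[C:9](=[O:1])[NH:2]N>>[O+:1]#[C-:9].C=C(C)[C:7](=O)[NH:2]N`: which has to be made, and which broken? The steps classed with this one are steps that start from one molecule, taken from a public data set and computed anew; they share one pattern of bonds with it: a carbon-nitrogen bond forms, a carbon-carbon bond breaks, a carbon-nitrogen bond breaks and a carbon-oxygen double bond becomes a triple bond. For the class it counts which bonds change and which of them share an atom, nothing else in the molecule; no member has more than 10 non-hydrogen atoms.

You start from one open-chain molecule, so what stands where in it? A carbon bearing a methylene end and a methyl group is bonded to C7, a ketone carbon. C7 is bonded to C9, the carbonyl carbon of a hydrazide, whose oxygen is O1. C9 also bears N2, and N2 carries one hydrogen and an amino group. Now look at C9: which of its bonds go? C9-C7 breaks and N2-C9 breaks, and O1 is then the one atom left on C9. At the saddle point three of the labelled atoms, C7, C9 and N2, form a ring, and O1 lies outside it. What is new on the product side? You have two molecules. One is carbon monoxide, with C9 and O1 joined by a triple bond, a formal negative charge on C9 and a formal positive charge on O1. The other is a hydrazide in which N2-C7 is the new bond, with C7 now its carbonyl carbon.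

The two barriers told here count from the minimum at the reactant end of the path; in this class one molecule passes through the saddle point; all at B3LYP-D3(BJ)/def2-SVP in the gas phase, the geometries and harmonic frequencies too. The zero-point energy is the vibrational energy left at absolute zero; the saddle point's share less the starting point's is added to the electronic barrier. A correction of -2.9 kcal/mol leads from this step's barrier of 64.4 kcal/mol in electronic energy to 61.5 kcal/mol with zero-point energy. 61 steps of the class are counted: their median correction is -3.0 kcal/mol, and four of five run from -3.6 kcal/mol to -2.3 kcal/mol; this step's correction lies inside that range. The rule to carry over: electronic barrier less 3.0 kcal/mol gives the barrier with zero-point energy, within 0.7 kcal/mol for at least four in five counted steps. What the median correction gives here, 61.4 kcal/mol, misses the computed 61.5 kcal/mol by 0.1 kcal/mol: inside the margin.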